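Notes to self on this azide case. What the forecaster could see: the two structures, the bonds that change and the question put to it. What it could not see: any number of the calculation, neither an energy nor a distance.

The reaction as drawn: `Fc1ccc([N:4]=[N+:8]=[N-:2])cc1.C1COC(C[C:6]#[CH:7])O1>>Fc1ccc(-[n:4]2[n:8][n:2][cH:7][c:6]2CC2OCCO2)cc1`.

As drawn, from left to right, this step is a 1,3-dipolar cycloaddition of an azide to an alkyne.

Partner A is `[N-:2]=[N+:8]=[N:4]c1ccc(F)cc1`, which bears N2, N4 and N8, and partner B is `[CH:7]#[C:6]CC1OCCO1`, which bears C6 and C7.

Reading the drawing: N4 carries the benzene ring, with the fluorine para to it. N8 sits in the middle of the azide with the formal plus charge, and N2 is the end nitrogen with the formal minus charge. C7 is the terminal carbon of the alkyne and still bears its hydrogen. C6 bears the side chain, a methylene group leading to the acetal ring. N4-C6 forms and N2-C7 forms, both as new bonds. The product has a new five-membered ring with three nitrogens in a row.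

The forecaster began with the barrier. It judged that neither partner was strongly polarized. It thought the side chain would be electronically innocent. It also reasoned that the fluorine would hardly shift the frontier orbitals of the azide. It concluded that the addition should be slow, and it guessed a value for the barrier on those grounds.

Then the two distances at the saddle point. The forecaster reasoned that C7 would be the more accessible carbon because it bears no substituent. The forecaster mistook N2 for the more nucleophilic end of the azide, which is in fact the substituted nitrogen N4, and argued that C7 should be the more electrophilic end of the alkyne. The forecaster expected the N2-C7 distance to be the shorter of the two. It thought the aryl group and the side chain would hold N4-C6 back. Both partners would have to give up their linearity on the way to the saddle point, so the forecaster expected a transition state central on the path.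

Now the computed path. The path has a single stage.

The optimised saddle point has N4-C6 measuring 2.28 Å at the transition state. The forecast of 2.30 Å for N4-C6 came out 0.02 Å too long, which counts as a hit.

The bond at the terminal carbon comes with N2-C7 measuring 2.08 Å. The forecast of 2.15 Å for N2-C7 came out 0.07 Å too long, which counts as a hit.

For scale, the finished ring has N4-C6 measuring 1.37 Å at the product end of the path and N2-C7 measuring 1.36 Å.

Next, how far the bonds have come. By bond order is meant the Wiberg bond order in the IAO basis, by charge the IAO charge, at B3LYP-D3(BJ)/def2-SVP. The calculation has an N4-C6 bond order of 0.24 at the transition state and an N2-C7 bond order of 0.35. Of the links already present in the partners, the saddle point carries an N8-N2 bond order of 2.10 and a C6-C7 bond order of 2.52. N4-C6 has made 20% of its change in bond order, and N2-C7 has made 26% of its change in bond order. The two forming bonds have made 23% of their change in bond order on average. The blind forecast that the transition state would be central does not hold: the saddle point is early.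

Turning to the separate partners and their frontier orbitals, the gap from the HOMO of partner B to the LUMO of partner A at B3LYP-D3(BJ)/def2-SVP, 5.8 eV, is smaller than the gap from the HOMO of partner A to the LUMO of partner B at B3LYP-D3(BJ)/def2-SVP, 7.4 eV. Between the partners at the saddle point, partner B has given up 0.05 e of charge at the transition state, and partner A has taken up 0.05 e of charge at the transition state.

Last come the energies. Here the level is ωB97M-V/def2-TZVP//B3LYP-D3(BJ)/def2-SVP in the gas phase, energies are told in electronic energy and a barrier is measured from the complex of the two partners, save where something else is named. Across the whole step the computed result is a -65.4 kcal/mol reaction energy in electronic energy between the minima at the two ends of the path at ωB97M-V/def2-TZVP//B3LYP-D3(BJ)/def2-SVP in the gas phase. For the saddle point itself the calculation gives a 25.6 kcal/mol barrier in electronic energy above the complex of the two partners at ωB97M-V/def2-TZVP//B3LYP-D3(BJ)/def2-SVP in the gas phase. The blind forecast of 25.0 kcal/mol for the barrier in electronic energy above the complex of the two partners at ωB97M-V/def2-TZVP//B3LYP-D3(BJ)/def2-SVP in the gas phase came out 0.6 kcal/mol too low, which counts as a hit.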